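The question is this: from the same two molecules, `Cc1ccc(C)o1` and `O=CC(F)F`, two cycloaddition paths run, one named exo and one named endo, so how high is the barrier on each, and in what do their transition states differ?

Both paths start from these two structures and make the same connections, as drawn for the exo path: `C[c:4]1o[c:1](C)[cH:5][cH:7]1.FC(F)[CH:2]=[O:9]>>C[C@:4]12O[C@:1](C)([CH:5]=[CH:7]1)[O:9][C@H:2]2C(F)F`. In the five-membered ring, an oxygen atom links C1 and C4, each of which carries a methyl group, and the ring carbons C5 and C7 each carry a hydrogen. The other molecule is an aldehyde: C2 carries a hydrogen and the difluoromethyl group and is double-bonded to O9. Two bonds form, C4-C2 and C1-O9. C2-O9 drops to a single bond, C4-C7 and C5-C1 drop to single bonds, and C7-C5 rises to a double bond. C1, C4 and C2 each have three neighbours in the drawn reactants and four in the drawn product. The product is bicyclic: the ring oxygen stays as a bridge between C1 and C4, and a new bridge of C2 and O9 joins the same two atoms, beside the bridge of C5 and C7.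

Where, then, do the paths part? The names exo and endo refer to the difluoromethyl group on C2. The connections are the same on both paths, and the products differ in the configuration at C2: the exo path leads to `C[C@:1]12[CH:5]=[CH:7][C@:4](C)(O1)[C@H:2](C(F)F)[O:9]2`, the endo path to `C[C@:1]12[CH:5]=[CH:7][C@:4](C)(O1)[C@@H:2](C(F)F)[O:9]2`. On both paths, the reacting atoms C4, C7, C5, C1, O9 and C2 form a ring of six atoms at the transition state.

Three things are open. How far has each new bond come at each transition state? How high is each barrier? What sets the two transition states apart?

For the progress of the bonds, the bond orders are of Wiberg's kind, in the IAO basis, at B3LYP-D3(BJ)/def2-SVP. Along the exo path, the optimised saddle point has C4-C2 at 1.92 Å and C1-O9 at 2.03 Å at the exo transition state. The endo path reaches its saddle point with C4-C2 at 1.86 Å and C1-O9 at 2.04 Å at the endo transition state.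

With both saddle points in hand, the energies can be counted. Here the level is ωB97M-V/def2-TZVP//B3LYP-D3(BJ)/def2-SVP in the gas phase, energies are told in electronic energy and a barrier is measured from the separated molecules, save where something else is named. Going from the exo path to the endo path lowers the barrier in electronic energy above the separated molecules at ωB97M-V/def2-TZVP//B3LYP-D3(BJ)/def2-SVP in the gas phase by 2.4 kcal/mol, from 15.5 kcal/mol to 13.1 kcal/mol. On that comparison, the endo path is favoured over the exo path, of the paths computed.

What sets the transition states apart? Start with the new carbon-carbon bond: C4-C2 at the endo transition state, 1.86 Å, is shorter than that bond at the exo transition state, 1.92 Å. Which of the two new bonds has come further on each path? At the exo transition state, C4-C2 is further along than C1-O9, and at the endo transition state, C1-O9 is less advanced than C4-C2. Where do the saddle points stand between the two sides of the reaction? The transition state is central in both paths. The remaining measures of the transition states come next: the two paths are about the same in the C1-O9 distance, the mean share of their change in bond order that the two forming bonds have made and the synchronicity, all at the transition state. As for the two products, the reaction energy in electronic energy between the separate, relaxed molecules of the two sides at ωB97M-V/def2-TZVP//B3LYP-D3(BJ)/def2-SVP in the gas phase on the exo path, -8.0 kcal/mol, and that on the endo path, -8.1 kcal/mol, are about the same. The method behind the geometries gives its own pair of barriers: the barrier in electronic energy above the separated molecules at B3LYP-D3(BJ)/def2-SVP in the gas phase on the endo path, 10.9 kcal/mol, is lower than that on the exo path, 13.1 kcal/mol.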